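What barrier does this reaction of a nitrone with an alkyne have, and how much does that number depend on the calculation behind it?

Let us begin with what the drawing shows: `C/[N+:9]([O-:4])=[CH:1]/C#N.FC(F)(F)[C:8]#[CH:5]>>C[N:9]1[O:4][CH:5]=[C:8](C(F)(F)F)[C@@H:1]1C#N`. As drawn, from left to right, this step is a 1,3-dipolar cycloaddition of a nitrone to an alkyne.

Take the nitrone atom by atom. Its nitrogen, N9, carries a formal positive charge and has three partners: a methyl group, the oxygen O4, which carries a formal negative charge, and the carbon C1, joined to N9 by a double bond. C1 bears one hydrogen and a cyano group. The atoms O4 and C1 are the two ends of this three-atom unit, with N9 between them, and these two ends are where the new bonds attach.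

Now the alkyne. Its triple bond joins C5 and C8. C5 is the terminal carbon and bears one hydrogen. C8 bears a trifluoromethyl group and no hydrogen.

The labels tell us how the two molecules pair up. Two bonds form in the same step: C1-C8 joins the carbon with the cyano group to the carbon with the trifluoromethyl group, and O4-C5 joins the oxygen to the terminal carbon. C1-N9 drops to a single bond, and the triple bond C8-C5 becomes a double bond.

What is new in the product is a ring of five atoms that holds a carbon-carbon double bond, with oxygen and nitrogen side by side. The formal charges are gone, and C1 is drawn as a stereocentre.

Gas phase, electronic energies, barriers from the separated molecules; the geometries come from B3LYP-D3(BJ)/def2-SVP. The barrier of this step: 6.1 kcal/mol at B3LYP-D3(BJ)/def2-SVP; 11.3 kcal/mol at B3LYP-D3(BJ)/def2-TZVP; the move, +5.2 kcal/mol. The class's own record, 194 steps computed alike: a median move of +4.6 kcal/mol, eight of ten from +3.8 kcal/mol to +5.4 kcal/mol: this step lies inside that span. The barrier at B3LYP-D3(BJ)/def2-SVP with the class's median added came within 0.8 kcal/mol of the barrier at B3LYP-D3(BJ)/def2-TZVP in eight of ten or more of these steps: allow for as much on a next step of the class. For this step too the sum came within the allowance: 10.7 kcal/mol, 0.6 kcal/mol from its barrier at B3LYP-D3(BJ)/def2-TZVP.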